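`C[C:3](C)=[C:4]=O.COC[C:6]#[C:5]C`

Exam question: when the ketene `CC(C)=C=O` adds across five alkynes that differ in the group on C6, how do the barriers compare, and which other computed quantity goes along with them?

The answer starts from the drawn structures, here those of the methoxymethyl member: `C[C:3](C)=[C:4]=O.COC[C:6]#[C:5]C>>COC[C:6]1=[C:5](C)[C:4](=O)[C:3]1(C)C`. C3 carries two methyl groups, C4 carries the oxygen, C5 carries a methyl group in every member, and C6 carries the group that varies. The alkyne partners are `CC#CCOC` with the methoxymethyl group, `CC#CC#N` with the cyano group, `CC#CC(F)F` with the difluoromethyl group, `CC#CBr` with the bromo group and `CC#CCC` with the ethyl group.

All five members share the same change of bonds. Two bonds form, C3-C6 and C4-C5. C3-C4 drops to a single bond. C5-C6, drawn triple in the alkyne, is drawn double in the product. Each product is drawn with a four-membered ring that holds a ketone and a carbon-carbon double bond. The bromo product, for one, is `CC1=C(Br)C(C)(C)C1=O`, and the cyano product is `CC1=C(C#N)C(C)(C)C1=O`.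

The varied group sits directly on a reacting atom. The members fall into groups by the atom attached to C6. In the bromo member that atom is bromine, and in the other four it is carbon. The methoxymethyl and ethyl members both have a methylene carbon there, joined to the ether oxygen in one and to a methyl carbon in the other. The difluoromethyl carbon bears two fluorine atoms. The cyano carbon is triply bonded to nitrogen.

From the structures the forecaster reasoned that positive character would build on C6. The forecaster pictured the alkyne as the electron-rich partner toward a low-lying acceptor orbital of the ketene. The barrier should then depend on how well the group on C6 supports electron deficiency. The forecaster expected that the ethyl group would stabilise that positive character best and give the lowest barrier. The methoxymethyl member should sit slightly above it, with its oxygen pulling density away from C6. Bromine was expected to land in the middle: it would withdraw inductively but should give some density back through its lone pairs. The difluoromethyl group should push the barrier further up through its two fluorines. The forecaster judged the cyano group the strongest withdrawer and expected the highest barrier of the five from it.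

Now the energies. What follows is electronic energy at ωB97M-V/def2-TZVP on geometries from B3LYP-D3(BJ)/def2-SVP in the gas phase wherever nothing else is named, with each barrier counted from the complex of the two partners. On the ordering of the barriers: the blind forecast that the barriers would rise in the order the ethyl member, the methoxymethyl member, the bromo member, the difluoromethyl member and the cyano member holds as far as the calculation tells them apart: in rising order of the barrier in electronic energy above the complex of the two partners at ωB97M-V/def2-TZVP//B3LYP-D3(BJ)/def2-SVP in the gas phase: the ethyl member, 27.4 kcal/mol, and the methoxymethyl member, 28.1 kcal/mol, about the same; the bromo member, 31.3 kcal/mol; the difluoromethyl member, 33.8 kcal/mol; the cyano member, 35.3 kcal/mol. The spread across the five comes to a range of 7.9 kcal/mol between the lowest and the highest value of the barrier in electronic energy above the complex of the two partners at ωB97M-V/def2-TZVP//B3LYP-D3(BJ)/def2-SVP in the gas phase in the series. Beside it stands a range of 7.1 kcal/mol between the lowest and the highest value of the barrier in electronic energy above the complex of the two partners at B3LYP-D3(BJ)/def2-SVP in the gas phase in the series.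

Now the reaction energies. With a methylene carbon on C6, the calculation returns a reaction energy for the methoxymethyl member of -41.3 kcal/mol in electronic energy between the minima at the two ends of the path at ωB97M-V/def2-TZVP//B3LYP-D3(BJ)/def2-SVP in the gas phase. The second such partner has a reaction energy for the ethyl member of -40.5 kcal/mol in electronic energy between the minima at the two ends of the path at ωB97M-V/def2-TZVP//B3LYP-D3(BJ)/def2-SVP in the gas phase. With a carbon bearing nitrogen on C6, the figure is a reaction energy for the cyano member of -38.9 kcal/mol in electronic energy between the minima at the two ends of the path at ωB97M-V/def2-TZVP//B3LYP-D3(BJ)/def2-SVP in the gas phase. With a carbon bearing fluorine there, the path ends at a reaction energy for the difluoromethyl member of -41.9 kcal/mol in electronic energy between the minima at the two ends of the path at ωB97M-V/def2-TZVP//B3LYP-D3(BJ)/def2-SVP in the gas phase. With bromine directly on C6, the computed value is a reaction energy for the bromo member of -49.0 kcal/mol in electronic energy between the minima at the two ends of the path at ωB97M-V/def2-TZVP//B3LYP-D3(BJ)/def2-SVP in the gas phase. Does the reaction energy go along with the barrier here?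

Among the five members, in five of the eight pairs that differ in both, the lower barrier in electronic energy above the complex of the two partners at ωB97M-V/def2-TZVP//B3LYP-D3(BJ)/def2-SVP in the gas phase goes with the lower reaction energy between the minima at the two ends of the path, in the other three with the higher: the two do not go one way together; in one further pair the barrier differs though the reaction energy does not.

The geometry of the transition state comes next. The bond orders are of Wiberg's kind, in the IAO basis and the charges are IAO charges, at B3LYP-D3(BJ)/def2-SVP. How far apart do the atoms of each new bond stand at the transition state? In rising order of the length of C4-C5 at the transition state: the methoxymethyl member, 1.66 Å, and the ethyl member, 1.68 Å, about the same; the difluoromethyl member, 1.72 Å, and the bromo member, 1.73 Å, about the same; the cyano member, 1.80 Å. In rising order of the length of C3-C6 at the transition state: the difluoromethyl member, 2.72 Å, and the ethyl member, 2.72 Å, and the methoxymethyl member, 2.74 Å, about the same; the bromo member, 2.84 Å; the cyano member, 2.92 Å. Does the C3-C6 distance go along with the barrier here?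

Among the five members, in six of the seven pairs that differ in both, the lower barrier in electronic energy above the complex of the two partners at ωB97M-V/def2-TZVP//B3LYP-D3(BJ)/def2-SVP in the gas phase goes with the shorter C3-C6 distance at the transition state, in the other one with the longer; in two further pairs the barrier differs though that distance does not.

Each member also has its own place along the path. Taking the two partners with a methylene carbon on C6, the transition state of the methoxymethyl member is central, and the transition state of the ethyl member is early. For the remaining three, the transition state of the bromo member is early, the transition state of the difluoromethyl member is early, and the transition state of the cyano member is early. Within single members the two new bonds can be set side by side: C4-C5 is further along than C3-C6 at the transition state of the ethyl member, and at the transition state of the cyano member, C4-C5 is further along than C3-C6.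

The charges on the two alkyne carbons remain. At C5 the calculation has a charge of 0.02 e on C5 at the transition state of the methoxymethyl member and a charge of 0.06 e on C5 at the transition state of the cyano member. Beside them stand a charge of 0.04 e on C5 at the transition state of the difluoromethyl member, a charge of 0.00 e on C5 at the transition state of the bromo member and a charge of -0.01 e on C5 at the transition state of the ethyl member. On the carbon that bears the varied group, in rising order of the charge on C6 at the transition state: the bromo member, -0.14 e; the cyano member, -0.04 e; the difluoromethyl member, 0.00 e; the methoxymethyl member, 0.04 e; the ethyl member, 0.07 e. Does the charge on C6 go along with the barrier here?

Among the five members, in seven of the nine pairs that differ in both, the lower barrier in electronic energy above the complex of the two partners at ωB97M-V/def2-TZVP//B3LYP-D3(BJ)/def2-SVP in the gas phase goes with the more positive charge on C6 at the transition state, in the other two with the more negative.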